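The first reactant, `Br[C:8]#[N+:2][O-:3]`, is a nitrile oxide: bromine sits on its carbon end C8, C8 is bound to N2, and N2 is bound to the terminal oxygen O3. N2 bears a formal positive charge and O3 a formal negative one. The second reactant, `C[C:7](C)=[CH:4]c1cccc(Cl)c1`, is a trisubstituted alkene. Its carbon C7 carries two methyl groups, and its carbon C4 carries one hydrogen and an aryl ring with chlorine in the meta position. C7 and C4 are joined by the double bond, and each end of the dipole can go to either of them.

The two molecules can therefore join in two ways. On the methyl-bearing carbon at carbon path, `Br[C:8]#[N+:2][O-:3].C[C:7](C)=[CH:4]c1cccc(Cl)c1>>C[C:7]1(C)[C:8](Br)=[N:2][O:3][C@H:4]1c1cccc(Cl)c1`, the new bonds are C8-C7 and O3-C4. On the methyl-bearing carbon at oxygen path, `Br[C:8]#[N+:2][O-:3].C[C:7](C)=[CH:4]c1cccc(Cl)c1>>C[C:7]1(C)[O:3][N:2]=[C:8](Br)[C@H:4]1c1cccc(Cl)c1`, the new bonds are C8-C4 and O3-C7. Both products hold a five-membered ring made of C7, C4, C8, N2 and O3, with the bromine still on C8. In both, the drawn C7-C4 double bond drops to a single bond, and the drawn triple bond C8-N2 becomes a double bond. The products differ in which alkene carbon is bound to oxygen.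

The forecaster reasoned that the electronic bias would be mixed, with a conjugating aryl group on C4 and two electron-releasing methyl groups on C7. The forecaster thought that the bare oxygen atom could approach a substituted carbon at little penalty. The forecaster judged that joining C8 to C7 would be costly, with the bromine forced toward two methyl groups and a quaternary centre built next to the new carbon-carbon bond. Joining C8 to C4 should place the bromine near one hydrogen and a flat aryl ring. O3 was thought to reach C7 easily and to gain from the cation-stabilising effect of the two methyl groups. The forecaster expected that the path with the methyl-bearing carbon at oxygen would have the lower barrier, and it guessed a size for the gap.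

Unless something else is named, barriers are counted from the separated molecules and given in electronic energy, in the gas phase, at ωB97M-V/def2-TZVP//B3LYP-D3(BJ)/def2-SVP. The blind forecast that the methyl-bearing carbon at oxygen path would have the lower barrier holds: the barrier in electronic energy above the separated molecules at ωB97M-V/def2-TZVP//B3LYP-D3(BJ)/def2-SVP in the gas phase on the methyl-bearing carbon at oxygen path, 9.4 kcal/mol, is lower than that on the methyl-bearing carbon at carbon path, 12.7 kcal/mol. For the size of the gap, the blind forecast of 3.0 kcal/mol for the gap by which the methyl-bearing carbon at oxygen path would lie below the other, both barriers taken in electronic energy above the separated molecules at ωB97M-V/def2-TZVP//B3LYP-D3(BJ)/def2-SVP in the gas phase, came out 0.3 kcal/mol too small, which counts as a hit.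

The geometry of the saddle points comes next. In each transition state the reacting atoms form a ring of five atoms. The optimised saddle point of the first path shows C8-C7 at 2.27 Å and O3-C4 at 2.44 Å at the transition state of the methyl-bearing carbon at carbon path. The saddle point of the second path has C8-C4 at 2.27 Å and O3-C7 at 2.43 Å at the transition state of the methyl-bearing carbon at oxygen path.

The methyl-bearing carbon at oxygen path is favoured over the methyl-bearing carbon at carbon path, of the paths computed. In numbers, the barrier in electronic energy above the separated molecules at ωB97M-V/def2-TZVP//B3LYP-D3(BJ)/def2-SVP in the gas phase of the methyl-bearing carbon at oxygen path lies 3.3 kcal/mol below that of the methyl-bearing carbon at carbon path.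

For the changes in bonding, by bond order is meant the Wiberg bond order in the IAO basis, at B3LYP-D3(BJ)/def2-SVP. The two paths are about the same in the mean share of their change in bond order that the two forming bonds have made and the synchronicity, all at the transition state. On the position along the path, the transition state is early in both paths.

Turning from the saddle points to the closed rings, the reaction energy in electronic energy between the separate, relaxed molecules of the two sides at ωB97M-V/def2-TZVP//B3LYP-D3(BJ)/def2-SVP in the gas phase on the methyl-bearing carbon at carbon path, -58.0 kcal/mol, is higher than that on the methyl-bearing carbon at oxygen path, -60.3 kcal/mol. A second pair of barriers completes the comparison: the barrier in electronic energy above the separated molecules at B3LYP-D3(BJ)/def2-SVP in the gas phase on the methyl-bearing carbon at carbon path, 6.8 kcal/mol, is higher than that on the methyl-bearing carbon at oxygen path, 4.5 kcal/mol.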